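`CO[C:1]1=[CH:9][C:5](=O)[C@@H:6]1C1OCCO1`

A: The forecaster thought first of the four-membered ring and its carbonyl at C5. Here is the step as drawn: `CO[C:1]1=[CH:9][C:5](=O)[C@@H:6]1C1OCCO1>>CO/[C:1]([CH:9]=[C:5]=O)=[CH:6]\C1OCCO1`.

B: What can be read straight off that drawing?

A: The ring holds C1, C9, C5 and C6. A methoxy group stands on C1 and a dioxolane ring on C6, while C5 carries the carbonyl oxygen and C9 its one hydrogen. C5-C6 breaks. C5-C9 rises to a double bond, C1-C6 rises to a double bond, and C9-C1 drops to a single bond.

B: What is the name for it?

A: As drawn, from left to right, this step is an electrocyclic ring opening of a cyclobutenone to a vinylketene.

B: With only those structures, how did the forecaster reach a height for the barrier?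

A: It thought about the two groups in turn. The forecaster reasoned that the methoxy oxygen would stabilise the ring somewhat. It expected the same lone pair to reach into the developing ketene, so that the two effects should roughly cancel and perhaps ease the barrier slightly.

B: And the group on C6?

A: The forecaster mistakenly thought that the acetal oxygens should lend some electron density to the breaking bond, but a saturated carbon separates them from C6 and they withdraw inductively. The forecaster judged neither group a strong donor, so it expected a barrier somewhat below that of an unsubstituted cyclobutenone.

B: What did it picture for the ring bond at the top of the climb?

A: The forecaster pictured the breaking bond as already much elongated there.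

B: And the overall look of that point?

A: The forecaster reasoned that the step should be close to thermoneutral. It thought the reorganisation of bonds would be spread evenly across the ring. It concluded that the transition state should be central.

B: Then to the calculation. What does an energy mean from here on?

A: Barriers are counted from the reactant at its lowest located minimum; unless something else is named they are given in electronic energy, in the gas phase, at ωB97M-V/def2-TZVP//B3LYP-D3(BJ)/def2-SVP.

B: How high is the climb?

A: In the calculation, on the geometries optimised at B3LYP-D3(BJ)/def2-SVP, the saddle point's and those of the minima on both sides, the barrier in electronic energy above the reactant at its lowest located minimum in the gas phase comes to 24.7 kcal/mol at B3LYP-D3(BJ)/def2-SVP, 28.7 kcal/mol at M06-2X/6-31G(d), 30.2 kcal/mol at ωB97X-D/def2-SVP, 28.2 kcal/mol at ωB97X-D/def2-TZVP and 27.6 kcal/mol at ωB97M-V/def2-TZVP. The blind forecast of 26.0 kcal/mol for the barrier in electronic energy above the reactant at its lowest located minimum at ωB97M-V/def2-TZVP//B3LYP-D3(BJ)/def2-SVP in the gas phase lies 1.6 kcal/mol under the calculated value and counts as a hit.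

B: What does a continuum around the molecule do to that?

A: Going from the gas phase to the SMD (solvation model based on density) continuum model of toluene at B3LYP-D3(BJ)/def2-SVP, in electronic energy, raises the barrier, counted from the reactant at its lowest located minimum, by 1.5 kcal/mol. For a second case, going from the gas phase to the SMD (solvation model based on density) continuum model of acetonitrile at B3LYP-D3(BJ)/def2-SVP, in electronic energy, raises the barrier, counted from the reactant at its lowest located minimum, by 2.2 kcal/mol.

B: And the energy of the whole step?

A: The calculation arrives at a reaction energy in electronic energy between the separate, relaxed molecules of the two sides at ωB97M-V/def2-TZVP//B3LYP-D3(BJ)/def2-SVP in the gas phase that comes to 7.8 kcal/mol. At this level, the step lies further uphill than the forecaster's guess of close to thermoneutral.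

B: Is there any stop on the way?

A: The path runs in one stage.

B: Now the ring bond. Where does C5-C6 stand at each end of its stretch?

A: The optimised structures have C5-C6 at 1.58 Å at the reactant end of the path, then C5-C6 at 2.18 Å at the transition state. The forecast of 2.12 Å for C5-C6 is 0.06 Å shorter than the calculated value and counts as a hit.

B: How do we describe the other bonds and the atoms?

A: Bond orders are Wiberg bond orders in the IAO basis and charges are IAO charges, at B3LYP-D3(BJ)/def2-SVP.

B: Then give me all four bonds at the top.

A: The calculation shows a C5-C6 bond order of 0.37 at the transition state and a C5-C9 bond order of 1.40. Next come a C1-C6 bond order of 1.30 and a C9-C1 bond order of 1.26.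

B: What happens on the two atoms of the breaking bond?

A: The computed charges are 0.38 e on C5 at the reactant end of the path and 0.41 e on C5 at the transition state. The partner atom has -0.19 e on C6 at the reactant end of the path and -0.29 e on C6 at the transition state.

B: How far has the breaking bond come?

A: C5-C6 has made 62% of its change in bond order.

B: Which look does the saddle point have, then?

A: The blind forecast that the transition state would be central does not hold: this is a late transition state.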